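This case concerns a nitrone and an acrylate ester. In the nitrone `CC(C)(C)[N+:1](=[CH2:9])[O-:4]` the nitrogen N1 carries a tert-butyl group, the oxygen O4 and the methylene carbon C9, and the formal charges sit on N1 and O4. In the ester `COC(=O)[CH:5]=[CH2:7]` the methoxycarbonyl group sits on C5, the double bond runs from C5 to C7, and C7 is a bare methylene end. Each molecule offers two reacting atoms, and these can meet in two ways.

One way joins C9 to C5 and O4 to C7, as in the exo substituted carbon at carbon path: `CC(C)(C)[N+:1](=[CH2:9])[O-:4].COC(=O)[CH:5]=[CH2:7]>>COC(=O)[C@@H:5]1[CH2:9][N:1](C(C)(C)C)[O:4][CH2:7]1`. The endo substituted carbon at carbon path forms the same two bonds. The other way joins C9 to C7 and O4 to C5, as in the exo substituted carbon at oxygen path: `CC(C)(C)[N+:1](=[CH2:9])[O-:4].COC(=O)[CH:5]=[CH2:7]>>COC(=O)[C@H:5]1[O:4][N:1](C(C)(C)C)[CH2:9][CH2:7]1`. The endo substituted carbon at oxygen path forms the same two bonds. In all four paths C9-N1 drops to a single bond, and C5-C7 drops to a single bond. Within each pair the paths differ by name alone: endo, where the methoxycarbonyl group on the alkene points to the side of the dipole's middle atom, and exo, where it points away from it. The reacting atoms form a ring of five atoms at every transition state.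

Set against these drawings, the forecaster reasoned that the ester group would make C7 the better bonding site for C9. That pairing should favour the two paths with C5 at oxygen. Paths with C5 at carbon would place the ester-bearing carbon in the new carbon-carbon bond, and they should sit higher. The forecaster expected that the tert-butyl group on nitrogen would burden the endo approach in each pair. The forecaster expected that the exo substituted carbon at oxygen path would have the lowest barrier and the exo substituted carbon at carbon path the next. It reasoned that the endo substituted carbon at oxygen path would come third and the endo substituted carbon at carbon path last.

Unless the sentence names something else, read every energy as electronic energy at ωB97M-V/def2-TZVP on geometries from B3LYP-D3(BJ)/def2-SVP in the gas phase and every barrier as measured from the separated molecules. On the order of the four barriers, the blind forecast that the barriers would rise in the order the exo substituted carbon at oxygen path, the exo substituted carbon at carbon path, the endo substituted carbon at oxygen path and the endo substituted carbon at carbon path does not hold: in rising order of the barrier in electronic energy above the separated molecules at ωB97M-V/def2-TZVP//B3LYP-D3(BJ)/def2-SVP in the gas phase: the endo substituted carbon at carbon path, 6.4 kcal/mol; the exo substituted carbon at carbon path, 7.5 kcal/mol, and the exo substituted carbon at oxygen path, 7.7 kcal/mol, and the endo substituted carbon at oxygen path, 8.2 kcal/mol, about the same.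

Each of those barriers belongs to a transition state with two forming bonds. By bond order is meant the Wiberg bond order in the IAO basis, at B3LYP-D3(BJ)/def2-SVP. Among the paths with C5 at carbon, C9-C5 stands at 37% of its change in bond order at the transition state of the endo substituted carbon at carbon path, and O4-C7 stands at 50% of its change in bond order. Turning to the exo path of that pair, C9-C5 stands at 36% of its change in bond order at the transition state of the exo substituted carbon at carbon path, and O4-C7 stands at 47% of its change in bond order. Among the paths with C5 at oxygen, C9-C7 stands at 50% of its change in bond order at the transition state of the endo substituted carbon at oxygen path, and O4-C5 stands at 25% of its change in bond order. On the exo side of that pair, C9-C7 stands at 50% of its change in bond order at the transition state of the exo substituted carbon at oxygen path, and O4-C5 stands at 29% of its change in bond order.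

At ωB97M-V/def2-TZVP, the endo substituted carbon at carbon path is favoured over the exo substituted carbon at carbon path, of the paths computed. For the size of that gap, the barrier in electronic energy above the separated molecules at ωB97M-V/def2-TZVP//B3LYP-D3(BJ)/def2-SVP in the gas phase of the exo substituted carbon at carbon path lies 1.1 kcal/mol above that of the endo substituted carbon at carbon path.

What distinguishes the four transition states? One question is where each stands along its path. The transition state of the endo substituted carbon at carbon path is central, and the transition state of the exo substituted carbon at carbon path is central. For the paths with C5 at oxygen, the transition state of the endo substituted carbon at oxygen path is early, and the transition state of the exo substituted carbon at oxygen path is early. A second question concerns the two forming bonds on those same paths. C9-C7 is further along than O4-C5 at the transition state of the endo substituted carbon at oxygen path, and at the transition state of the exo substituted carbon at oxygen path, C9-C7 is further along than O4-C5. How evenly do the two bonds of each path form? In rising order of the synchronicity at the transition state: the endo substituted carbon at oxygen path, 0.68; the exo substituted carbon at oxygen path, 0.74; the endo substituted carbon at carbon path, 0.85, and the exo substituted carbon at carbon path, 0.87, about the same.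

The levels tried divide evenly on the path named above. The endo pair has a 1.0 kcal/mol barrier in electronic energy above the separated molecules at B3LYP-D3(BJ)/def2-SVP in the gas phase on the endo substituted carbon at carbon path and a 0.3 kcal/mol barrier in electronic energy above the separated molecules at B3LYP-D3(BJ)/def2-SVP in the gas phase on the endo substituted carbon at oxygen path. The exo pair has a 1.6 kcal/mol barrier in electronic energy above the separated molecules at B3LYP-D3(BJ)/def2-SVP in the gas phase on the exo substituted carbon at oxygen path and a 3.4 kcal/mol barrier in electronic energy above the separated molecules at B3LYP-D3(BJ)/def2-SVP in the gas phase on the exo substituted carbon at carbon path.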